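The question is how high the barrier of the step `C[C@H:6]1[CH:4]=[C:1](c2ccccc2)[CH2:3][N:9]=[N:7]1>>C/[CH:6]=[CH:4]/[C:1](c1ccccc1)=[CH2:3].[N:9]#[N:7]` is, and what that figure means when one saddle point is quoted at several levels of theory.

On the left, C6 carries a methyl group and is bonded to N7, C3 is a methylene end bonded to N9, and C1 carries the phenyl group. C4 stands between C6 and C1 and holds a double bond to C1, while N7 and N9 are joined by a double bond. The ring of the reactant has six atoms. The step drawn here, read from left to right, is a retro-Diels-Alder loss of dinitrogen from a 3,6-dihydropyridazine to a diene. Two bonds break: C6-N7 and C3-N9. C6-C4 rises to a double bond, C1-C3 rises to a double bond, C4-C1 drops to a single bond, and N9-N7 becomes the triple bond of dinitrogen.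

From these structures the forecaster expected the loss of dinitrogen to be easy, with a barrier below that of an all-carbon analogue. The forecaster reasoned that the developing triple bond and the developing conjugation would be large driving forces. The forecaster also reasoned that trading the two carbon-nitrogen single bonds and the nitrogen-nitrogen double bond for a conjugated aryl diene and the strong triple bond would release energy.

One convention applies from here on: energies are given in electronic energy at ωB97M-V/def2-TZVP//B3LYP-D3(BJ)/def2-SVP in the gas phase, unless something else is named, and a barrier is counted from the reactant at its lowest located minimum. For the saddle point of this step the calculation gives a 12.5 kcal/mol barrier in electronic energy above the reactant at its lowest located minimum at ωB97M-V/def2-TZVP//B3LYP-D3(BJ)/def2-SVP in the gas phase. The blind forecast of 27.0 kcal/mol for the barrier in electronic energy above the reactant at its lowest located minimum at ωB97M-V/def2-TZVP//B3LYP-D3(BJ)/def2-SVP in the gas phase lies 14.5 kcal/mol over the calculated value.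

One saddle point can carry several correct numbers, and here the geometries stay fixed while the level varies. The barrier in electronic energy above the reactant at its lowest located minimum in the gas phase, always with the saddle point and the minima on both sides as optimised at B3LYP-D3(BJ)/def2-SVP, comes to 9.1 kcal/mol at B3LYP-D3(BJ)/def2-SVP, 8.3 kcal/mol at B3LYP-D3(BJ)/6-31G(d), 11.6 kcal/mol at PBE0-D3(BJ)/def2-TZVP, 14.7 kcal/mol at ωB97X-D/def2-SVP and 12.5 kcal/mol at ωB97M-V/def2-TZVP. The first comparison keeps the functional: in electronic energy in the gas phase, the change from B3LYP-D3(BJ)/def2-SVP to B3LYP-D3(BJ)/6-31G(d)//B3LYP-D3(BJ)/def2-SVP moves the barrier, counted from the reactant at its lowest located minimum, by 0.8 kcal/mol, which counts as about the same. The second swaps functional and basis set: in electronic energy in the gas phase, the change from B3LYP-D3(BJ)/def2-SVP to PBE0-D3(BJ)/def2-TZVP//B3LYP-D3(BJ)/def2-SVP raises the barrier, counted from the reactant at its lowest located minimum, by 2.4 kcal/mol. The third swaps the functional alone: in electronic energy in the gas phase, the change from B3LYP-D3(BJ)/def2-SVP to ωB97X-D/def2-SVP//B3LYP-D3(BJ)/def2-SVP raises the barrier, counted from the reactant at its lowest located minimum, by 5.5 kcal/mol.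

The step ends in the diene `C=C(/C=C/C)c1ccccc1` and `N#N`. The step shows a reaction energy in electronic energy between the minima at the two ends of the path at ωB97M-V/def2-TZVP//B3LYP-D3(BJ)/def2-SVP in the gas phase that comes to -35.3 kcal/mol. It also shows a reaction energy in electronic energy between the minima at the two ends of the path at B3LYP-D3(BJ)/def2-SVP in the gas phase that comes to -31.0 kcal/mol. The calculation adds a reaction energy in electronic energy between the separate, relaxed molecules of the two sides at ωB97M-V/def2-TZVP//B3LYP-D3(BJ)/def2-SVP in the gas phase that comes to -35.2 kcal/mol. The blind forecast of -46.0 kcal/mol for the reaction energy in electronic energy between the separate, relaxed molecules of the two sides at ωB97M-V/def2-TZVP//B3LYP-D3(BJ)/def2-SVP in the gas phase lies 10.8 kcal/mol under the calculated value.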